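`N#C[CH2:8][CH2:6][CH2:3][CH3:5]`

Start with the ring of six atoms in which the bonds change at the saddle point: H5, C5, C3, C6, C8 and H8. You can trace it yourself in the labelled reactant `N#C[CH2:8][CH2:6][CH2:3][CH3:5]`. C8 carries the cyano group and H8; C6, C3 and C5 continue the chain, and H5 sits on the terminal carbon C5.

What has to happen inside that ring? Read it off the whole reaction, `N#C[CH2:8][CH2:6][CH2:3][CH3:5]>>[CH2:5]=[CH2:3].N#C[CH:8]=[CH2:6].[H][H]`. C5-H5 breaks and C8-H8 breaks, and H5-H8 forms, which releases `[H][H]`. In the middle of the chain C3-C6 breaks. C5-C3 rises to a double bond, giving `C=C`, and C6-C8 rises to a double bond, giving `C=CC#N`. So one molecule, `CCCCC#N`, leaves as three.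

Three bonds are broken and one new bond is made, all in the same step. How high is the barrier for that? And how much does the number move when you change the level of theory while keeping the structures as they were optimised?

A word on conventions before any number: energies are given in electronic energy at B3LYP-D3(BJ)/def2-SVP in the gas phase, unless something else is named, and a barrier is counted from the minimum at the reactant end of the path. At the level of the optimisation the calculation gives a 93.0 kcal/mol barrier in electronic energy above the minimum at the reactant end of the path at B3LYP-D3(BJ)/def2-SVP in the gas phase. The products lie at a reaction energy in electronic energy between the minima at the two ends of the path at B3LYP-D3(BJ)/def2-SVP in the gas phase that comes to 63.8 kcal/mol.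

Now you turn to a second level. The calculation then gives a 94.2 kcal/mol barrier in electronic energy above the minimum at the reactant end of the path at B3LYP/def2-SVP//B3LYP-D3(BJ)/def2-SVP in the gas phase. Stated as a difference, at B3LYP-D3(BJ)/def2-SVP, in electronic energy, the D3(BJ) dispersion term lowers the barrier, counted from the minimum at the reactant end of the path, by 1.3 kcal/mol.

Two levels are still open. For the climb the calculation gives a 99.1 kcal/mol barrier in electronic energy above the minimum at the reactant end of the path at M06-2X/def2-TZVP//B3LYP-D3(BJ)/def2-SVP in the gas phase. What is the shift against the starting level? Here in electronic energy in the gas phase, the change from B3LYP-D3(BJ)/def2-SVP to M06-2X/def2-TZVP//B3LYP-D3(BJ)/def2-SVP raises the barrier, counted from the minimum at the reactant end of the path, by 6.2 kcal/mol. For the products this level gives a reaction energy in electronic energy between the minima at the two ends of the path at M06-2X/def2-TZVP//B3LYP-D3(BJ)/def2-SVP in the gas phase that comes to 63.3 kcal/mol.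

One level remains. It gives a 100.7 kcal/mol barrier in electronic energy above the minimum at the reactant end of the path at ωB97M-V/def2-TZVP//B3LYP-D3(BJ)/def2-SVP in the gas phase. The products come out at a reaction energy in electronic energy between the minima at the two ends of the path at ωB97M-V/def2-TZVP//B3LYP-D3(BJ)/def2-SVP in the gas phase that comes to 63.9 kcal/mol. And the shift this time? As the calculation has it, in electronic energy in the gas phase, the change from B3LYP-D3(BJ)/def2-SVP to ωB97M-V/def2-TZVP//B3LYP-D3(BJ)/def2-SVP raises the barrier, counted from the minimum at the reactant end of the path, by 7.7 kcal/mol.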